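I look at the drawing first: `CCCc1cccc(-[c:9]2[n:5][s:8][c:3](=O)[o:7]2)c1>>CCCc1cccc([C:9]#[N+:5][S-:8])c1.O=[C:3]=[O:7]`. The reactant holds a five-membered ring. C9 carries the aryl group, a benzene ring with a propyl chain in the meta position. C9 is bonded to N5 and to O7. C3 carries the carbonyl oxygen, and it is bonded to O7 and to S8. N5 and S8 are neighbours, and their bond closes the ring. Now the right side of the arrow. C3 has left with O7 and its carbonyl oxygen. C9, N5 and S8 stay on the aryl group as a chain. Two bonds break, then: C9-O7 and S8-C3.

The step drawn here, read from left to right, is a loss of carbon dioxide from a 1,3,4-oxathiazol-2-one to a nitrile sulfide.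

I take that as settled and write down what is open. How high is the saddle point of this step? Which number do I quote once I go beyond the bare electronic energy? From where do I count? Where does the step end?

I fix my ground rules before I touch an energy: what follows is electronic energy at ωB97M-V/def2-TZVP on geometries from B3LYP-D3(BJ)/def2-SVP in the gas phase wherever nothing else is named, with each barrier counted from the reactant at its lowest located minimum. I begin with the bare number. The step has a barrier in electronic energy above the reactant at its lowest located minimum at ωB97M-V/def2-TZVP//B3LYP-D3(BJ)/def2-SVP in the gas phase that comes to 41.0 kcal/mol.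

Now the next term. Zero-point energy is the vibrational energy that a molecule keeps even in its lowest vibrational state. I bring it in now. Going from electronic energy to electronic energy with zero-point energy at B3LYP-D3(BJ)/def2-SVP in the gas phase lowers the barrier, counted from the reactant at its lowest located minimum, by 2.1 kcal/mol. I write down a barrier in electronic energy with zero-point energy above the reactant at its lowest located minimum at ωB97M-V/def2-TZVP//B3LYP-D3(BJ)/def2-SVP in the gas phase that comes to 39.0 kcal/mol.

One more term comes next. Going from electronic energy to enthalpy at B3LYP-D3(BJ)/def2-SVP in the gas phase lowers the barrier, counted from the reactant at its lowest located minimum, by 1.5 kcal/mol. I note a barrier in enthalpy above the reactant at its lowest located minimum at ωB97M-V/def2-TZVP//B3LYP-D3(BJ)/def2-SVP in the gas phase that comes to 39.5 kcal/mol.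

Then the term after that. Going from electronic energy to free energy (harmonic, 1 atm) at B3LYP-D3(BJ)/def2-SVP in the gas phase lowers the barrier, counted from the reactant at its lowest located minimum, by 3.5 kcal/mol. I record a barrier in free energy (harmonic, 1 atm) above the reactant at its lowest located minimum at ωB97M-V/def2-TZVP//B3LYP-D3(BJ)/def2-SVP in the gas phase that comes to 37.5 kcal/mol.

On to the low modes. Going from electronic energy to free energy (low modes after Grimme, 1 atm) at B3LYP-D3(BJ)/def2-SVP in the gas phase lowers the barrier, counted from the reactant at its lowest located minimum, by 3.0 kcal/mol. My entry here is a barrier in free energy (low modes after Grimme, 1 atm) above the reactant at its lowest located minimum at ωB97M-V/def2-TZVP//B3LYP-D3(BJ)/def2-SVP in the gas phase that comes to 38.0 kcal/mol.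

The standard state is my last term. The harmonic treatment gives me a barrier in free energy (harmonic, 1 M) above the reactant at its lowest located minimum at ωB97M-V/def2-TZVP//B3LYP-D3(BJ)/def2-SVP in the gas phase that comes to 37.5 kcal/mol. The low-mode treatment gives me a barrier in free energy (low modes after Grimme, 1 M) above the reactant at its lowest located minimum at ωB97M-V/def2-TZVP//B3LYP-D3(BJ)/def2-SVP in the gas phase that comes to 38.0 kcal/mol.

Now the starting point. The reactant is one molecule. The minimum at the reactant end of the path is a start of its own, and I commit it to my notes as well. That start gives a barrier in electronic energy above the minimum at the reactant end of the path at ωB97M-V/def2-TZVP//B3LYP-D3(BJ)/def2-SVP in the gas phase that comes to 41.0 kcal/mol.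

I turn to the far end of the path. The step has a reaction energy in electronic energy between the minima at the two ends of the path at ωB97M-V/def2-TZVP//B3LYP-D3(BJ)/def2-SVP in the gas phase that comes to 17.1 kcal/mol. The step shows a reaction energy in electronic energy between the minima at the two ends of the path at B3LYP-D3(BJ)/def2-SVP in the gas phase that comes to 8.3 kcal/mol.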